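The forecaster saw the drawn structures, the list of bonds that change, the level and the medium, and it saw no number from the calculation: no energy, no length, no bond order. The step on the page is `C[N-:5][N+:6]#[C:8]C(F)(F)F.CN(C)C(=O)[CH:3]=[CH2:2]>>CN(C)C(=O)[C@@H:3]1[C:8](C(F)(F)F)=[N:6][N:5](C)[CH2:2]1`. As drawn, from left to right, this step is a 1,3-dipolar cycloaddition of a nitrile imine to an alkene. Partner A is `C[N-:5][N+:6]#[C:8]C(F)(F)F`, which bears N5, N6 and C8, and partner B is `[CH2:2]=[CH:3]C(=O)N(C)C`, which bears C2 and C3.

A chemist can read a good deal off that drawing. Two bonds form, C8-C3 and N5-C2, and they close a ring of five atoms: N5, N6, C8, C3 and C2. The C8-N6 bond is drawn triple on the left and double on the right, and C3-C2 is drawn double on the left and single on the right. C8 carries the trifluoromethyl group, C3 carries the dimethylamide group, C2 is the methylene end of the alkene, and N5 carries a methyl group. The transition state is the s-cis one, with the oxygen of the carbonyl group on C3 on the same side of its bond to C3 as the double bond C3-C2.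

The forecaster reasoned that the trifluoromethyl group should make the dipole electrophilic and that the dimethylamide group should make the alkene electron poor. That pairing would be no ideal match, which should add to the barrier. Against that, the forecaster judged the dipole reactive and linear, with a bending cost that should stay small. From these two points it guessed a single figure for the climb above the complex of the two partners.

The forecaster reasoned that C8-C3 should be the more developed of the two forming bonds and that N5-C2 should trail it. It thought C8 should act as the softer and more polarisable end of the dipole, and it expected the carbonyl next to C3 to steady the radical character developing there, but this second reason is mistaken, since a leading C8-C3 bond would leave that character on C2, not C3. It guessed a length for each bond on those lines, with C8-C3 the shorter. The forecaster also expected an exothermic step that builds two bonds, and it reasoned that such a step should reach its transition state early, with both forming bonds still stretched and the dipole only partly bent.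

Now the calculation takes over, and the level is ωB97M-V/def2-TZVP//B3LYP-D3(BJ)/def2-SVP in the gas phase, the energies are given in electronic energy with zero-point energy and a barrier is counted from the complex of the two partners, unless something else is named. The saddle point has a single imaginary frequency of 286i cm-1. The path runs in one stage. The climb to that saddle point is a 9.4 kcal/mol barrier above the complex of the two partners, in electronic energy with zero-point energy at ωB97M-V/def2-TZVP//B3LYP-D3(BJ)/def2-SVP in the gas phase. The blind forecast of 11.0 kcal/mol for the barrier in electronic energy with zero-point energy above the complex of the two partners at ωB97M-V/def2-TZVP//B3LYP-D3(BJ)/def2-SVP in the gas phase lies 1.6 kcal/mol over the calculated value and counts as a hit.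

What does it cost to bend each partner out of its resting shape? The electronic distortion energy of partner A at B3LYP-D3(BJ)/def2-SVP in the gas phase, 10.3 kcal/mol, is larger than that of partner B, 2.5 kcal/mol. Set against that stands an electronic interaction energy of -15.6 kcal/mol between the two distorted partners at the transition state at B3LYP-D3(BJ)/def2-SVP in the gas phase. For the whole step the calculation arrives at a -63.2 kcal/mol reaction energy between the minima at the two ends of the path, in electronic energy with zero-point energy at ωB97M-V/def2-TZVP//B3LYP-D3(BJ)/def2-SVP in the gas phase.

Next come the two new bonds, starting on the carbon side. The optimised structure has a C8-C3 distance of 2.41 Å at the transition state. The forecast of 2.25 Å for C8-C3 is 0.16 Å shorter than the calculated value. On the nitrogen side the structure has an N5-C2 distance of 2.32 Å. The forecast of 2.45 Å for N5-C2 is 0.13 Å longer than the calculated value and counts as a hit. The guess that C8-C3 would be the shorter of the two forming bonds does not hold. The finished ring has a C8-C3 distance of 1.53 Å at the product end of the path and an N5-C2 distance of 1.47 Å.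

How far have these bonds come? Here charges are IAO charges and bond orders are Wiberg bond orders in the IAO basis, at B3LYP-D3(BJ)/def2-SVP. The saddle-point structure shows a C8-C3 bond order of 0.21 at the transition state and an N5-C2 bond order of 0.24. Within the partners themselves it has a C8-N6 bond order of 2.01, a C3-C2 bond order of 1.66 and an N5-N6 bond order of 1.53. Across the gap between the two molecules, partner A has given up 0.04 e of charge at the transition state, and partner B has taken up 0.04 e of charge at the transition state.

Bond orders also give a progress figure for each new bond. C8-C3 stands at 21% of its change in bond order at the transition state, and N5-C2 stands at 23% of its change in bond order. At the transition state, N5-C2 and C8-C3 are about equally far along, and along the path N5-C2 and C8-C3 change together. The two forming bonds have made 22% of their change in bond order on average at the transition state. As for where the transition state sits on the path, the blind forecast that the transition state would be early holds: the transition state is early.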